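What the forecaster had in front of it was what a chemist has on a sketch pad: two structures, the bonds that change, the level, the medium and the question, and not one number from the calculation. The reaction as drawn is `[F:3][C:8][F:5].CC(C)(Cl)[C:6]#[CH:9]>>CC(C)(Cl)[C:6]1=[CH:9][C@@:8]1([F:3])[F:5]`. As drawn, from left to right, this step is an addition of a singlet carbene to an alkyne (a cyclopropene forms). Partner A is `[F:3][C:8][F:5]`, which bears F3, F5 and C8, and partner B is `[CH:9]#[C:6]C(C)(C)Cl`, which bears C6 and C9.

Reading the drawing, C8 is the carbon that carries F3 and F5 and nothing else. C9 is the end of the alkyne and bears its one hydrogen. C6 is the inner alkyne carbon, and it is tied to a carbon holding a chlorine and two methyl groups. Two bonds form, C8-C9 and C8-C6. The triple bond C9-C6 is drawn as a double bond in the product. The ring of the drawn product has three carbons.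

The forecaster reasoned that the two fluorines would feed their lone pairs into the empty orbital of the carbene and would make it tame. A carbene like that should need a genuine barrier to attack an alkyne. The forecaster argued that the chlorine would draw density away from the alkyne at C6. It reasoned that the substituted carbon beside C6 would also keep the carbene off that end. The carbene should therefore reach the open terminal carbon C9 first, and positive character should be left on C6. At the saddle point C8-C9 was expected to be the shorter of the two partial bonds, and C8-C6 was expected to trail it. The forecaster judged that a stabilised carbene and an electron-poor alkyne would face a real climb from the complex of the two partners. Long partial bonds and slight distortion of both partners should put the transition state on the early side of the path.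

Now to the structure that the calculation optimised. It is a saddle point with a single imaginary frequency of 374i cm-1. The path has a single stage. Looking at the motion itself, C8-C9 makes up 23% of the stretching of the two forming bonds in the imaginary mode, and C8-C6 makes up 77% of the stretching of the two forming bonds in the imaginary mode.

The bond forming at the terminal carbon spans a C8-C9 distance of 2.51 Å at the transition state. The forecast of 2.12 Å for C8-C9 came out 0.39 Å too short. At the inner carbon the forming bond spans a C8-C6 distance of 1.96 Å. The forecast of 2.50 Å for C8-C6 came out 0.54 Å too long. For scale, the finished ring has a C8-C9 distance of 1.45 Å at the product end of the path and a C8-C6 distance of 1.45 Å.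

How much bonding sits in those distances is the next question. The bond orders are of Wiberg's kind, in the IAO basis and the charges are IAO charges, at B3LYP-D3(BJ)/def2-SVP. The saddle point holds a C8-C9 bond order of 0.36 at the transition state and a C8-C6 bond order of 0.41, beside a C9-C6 bond order of 2.48. The two carbon-fluorine bonds stand at an F3-C8 bond order of 1.06 and a C8-F5 bond order of 1.06. Set against the full journey along the path, C8-C9 has made 34% of its change in bond order, and C8-C6 has made 40% of its change in bond order. On average the two forming bonds stand at 37% of their change in bond order, with a synchronicity of 0.91 at the transition state. The blind forecast that the transition state would be early holds: this is an early transition state.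

What moves between the molecules is charge: partner B has given up 0.11 e of charge at the transition state, and partner A has taken up 0.11 e of charge at the transition state. On the orbital side, the calculation places the LUMO of partner A at -2.4 eV at B3LYP-D3(BJ)/def2-SVP and the HOMO of partner B at -7.6 eV at B3LYP-D3(BJ)/def2-SVP. The gap from the HOMO of partner B to the LUMO of partner A at B3LYP-D3(BJ)/def2-SVP, 5.2 eV, is smaller than the gap from the HOMO of partner A to the LUMO of partner B at B3LYP-D3(BJ)/def2-SVP, 7.9 eV.

Energies are the remaining thing to look at. Barriers are counted from the complex of the two partners; unless something else is named they are given in electronic energy, in the gas phase, at ωB97M-V/def2-TZVP//B3LYP-D3(BJ)/def2-SVP. Bending the two molecules into their saddle-point shapes has a price, and the electronic distortion energy of partner A at B3LYP-D3(BJ)/def2-SVP in the gas phase, 0.6 kcal/mol, is smaller than that of partner B, 7.3 kcal/mol. Once bent, the two partners meet with an electronic interaction energy of -2.3 kcal/mol between the two distorted partners at the transition state at B3LYP-D3(BJ)/def2-SVP in the gas phase. Over the whole step the balance is a reaction energy in electronic energy between the minima at the two ends of the path at ωB97M-V/def2-TZVP//B3LYP-D3(BJ)/def2-SVP in the gas phase that comes to -49.3 kcal/mol.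

The barrier itself is what a chemist planning this step wants to see. Keeping the structures of the saddle point and of the minima on both sides as B3LYP-D3(BJ)/def2-SVP gave them, the barrier in electronic energy above the complex of the two partners in the gas phase is 9.9 kcal/mol at B3LYP-D3(BJ)/def2-SVP, 12.2 kcal/mol at M06-2X/6-31G(d), 7.9 kcal/mol at PBE0-D3(BJ)/def2-SVP, 13.9 kcal/mol at ωB97X-D/def2-TZVP and 14.7 kcal/mol at ωB97M-V/def2-TZVP. The blind forecast of 12.0 kcal/mol for the barrier in electronic energy above the complex of the two partners at ωB97M-V/def2-TZVP//B3LYP-D3(BJ)/def2-SVP in the gas phase came out 2.7 kcal/mol too low.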